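`CC(=O)O/[CH:9]=[CH:8]/[CH:7]=[CH:1]/C.O=C[CH:5]=[CH2:4]`

C1-C5 and C9-C4 have to form, and these are the two new bonds; nothing in the drawn structures has to break outright. C5-C4 drops to a single bond, as do C1-C7 and C8-C9, while C7-C8 rises to a double bond. What do the two partners bring to this? The diene `C/[CH:1]=[CH:7]/[CH:8]=[CH:9]/OC(C)=O` carries the acetoxy group on C9 and the methyl group on C1, and `[CH2:4]=[CH:5]C=O` carries the aldehyde group on C5. The product `CC(=O)O[C@H:9]1[CH:8]=[CH:7][C@@H:1](C)[C@@H:5](C=O)[CH2:4]1` has a six-membered ring running through C9, C8, C7, C1, C5 and C4.

Before any energy can mean something, a sceptic has to know where the structures came from. The saddle point and the minima on both sides were optimised at B3LYP-D3(BJ)/def2-SVP. At that saddle point the reacting atoms form a ring of six atoms, and the calculation has it as endo, with the aldehyde's carbonyl group s-cis to the reacting C5-C4 double bond. Every other level below is a single point on those structures.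

Two questions are open. How high is the barrier at the level of the geometries, and how far does the number differ at the other levels?

Unless something else is named, an energy here is an electronic energy at B3LYP-D3(BJ)/def2-SVP in the gas phase, and a barrier is counted from the separated molecules. For the geometries' own level, the calculation gives a barrier of 8.5 kcal/mol in electronic energy above the separated molecules at B3LYP-D3(BJ)/def2-SVP in the gas phase. The step as a whole has a reaction energy in electronic energy between the separate, relaxed molecules of the two sides at B3LYP-D3(BJ)/def2-SVP in the gas phase that comes to -40.7 kcal/mol.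

What does the basis set alone do? The functional stays as it was, and the structures stay as they were. Here the step has a barrier of 13.0 kcal/mol in electronic energy above the separated molecules at B3LYP-D3(BJ)/def2-TZVP//B3LYP-D3(BJ)/def2-SVP in the gas phase. Its two sides are described by a reaction energy in electronic energy between the separate, relaxed molecules of the two sides at B3LYP-D3(BJ)/def2-TZVP//B3LYP-D3(BJ)/def2-SVP in the gas phase that comes to -32.6 kcal/mol. Set against B3LYP-D3(BJ)/def2-SVP, B3LYP-D3(BJ)/def2-TZVP//B3LYP-D3(BJ)/def2-SVP raises the barrier, counted from the separated molecules, by 4.5 kcal/mol, both in electronic energy in the gas phase.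

And with another functional on that same basis set? The saddle point now comes with a barrier of 10.1 kcal/mol in electronic energy above the separated molecules at PBE0-D3(BJ)/def2-TZVP//B3LYP-D3(BJ)/def2-SVP in the gas phase. For the whole step there is a reaction energy in electronic energy between the separate, relaxed molecules of the two sides at PBE0-D3(BJ)/def2-TZVP//B3LYP-D3(BJ)/def2-SVP in the gas phase that comes to -43.2 kcal/mol. Set against B3LYP-D3(BJ)/def2-SVP, PBE0-D3(BJ)/def2-TZVP//B3LYP-D3(BJ)/def2-SVP raises the barrier, counted from the separated molecules, by 1.6 kcal/mol, both in electronic energy in the gas phase.

One level remains to be checked. What does it make of these structures? The saddle point carries a barrier of 16.4 kcal/mol in electronic energy above the separated molecules at ωB97X-D/def2-TZVP//B3LYP-D3(BJ)/def2-SVP in the gas phase. The step overall has a reaction energy in electronic energy between the separate, relaxed molecules of the two sides at ωB97X-D/def2-TZVP//B3LYP-D3(BJ)/def2-SVP in the gas phase that comes to -41.0 kcal/mol. Set against B3LYP-D3(BJ)/def2-SVP, ωB97X-D/def2-TZVP//B3LYP-D3(BJ)/def2-SVP raises the barrier, counted from the separated molecules, by 7.9 kcal/mol, both in electronic energy in the gas phase.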